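The bonds to make in `CO[c:8]1o[cH:4][cH:3][cH:2]1.C[C:9](C(=O)C(F)(F)F)=[CH2:7]>>CO[C@:8]12O[C@H:4]([CH:3]=[CH:2]1)[C@:9](C)(C(=O)C(F)(F)F)[CH2:7]2` are C8-C7 and C4-C9, and no bonded pair of atoms comes apart. As drawn, from left to right, this step is a Diels-Alder reaction.

Reading the drawing: in `CO[c:8]1[cH:2][cH:3][cH:4]o1` the methoxy group stands on C8, and the ring oxygen joins C8 to C4, so those two carbons are the ends of the four-carbon unit C8, C2, C3, C4. In `[CH2:7]=[C:9](C)C(=O)C(F)(F)F` the partner offers C7, a methylene end, and C9, which carries a methyl group and the trifluoroacetyl group. C8-C2 drops to a single bond, C3-C4 drops to a single bond, C7-C9 drops to a single bond, and C2-C3 rises to a double bond. In `CO[C@@:8]12[CH:2]=[CH:3][C@@H:4](O1)[C@:9](C)(C(=O)C(F)(F)F)[CH2:7]2` the carbons C8, C2, C3, C4, C9 and C7 make a six-membered ring, and the old ring oxygen bridges C8 and C4. At the saddle point the reacting atoms form a ring of six atoms; the shape is endo, with trifluoroacetyl as the reference group, and s-cis.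

The saddle point and the minima on both sides were optimised at B3LYP-D3(BJ)/def2-SVP; every other level here is a single point on those geometries. Open questions for later me: how high is the barrier at the level of the geometries? What do the other levels give for it? What do they give for the reaction energy? And how far does each barrier stand from the starting value?

Unless something else is named, barriers are counted from the separated molecules and given in electronic energy, in the gas phase, at B3LYP-D3(BJ)/def2-SVP.

The starting value is a 10.7 kcal/mol barrier in electronic energy above the separated molecules at B3LYP-D3(BJ)/def2-SVP in the gas phase. Swap only the basis set and the saddle point carries a 9.9 kcal/mol barrier in electronic energy above the separated molecules at B3LYP-D3(BJ)/6-31G(d)//B3LYP-D3(BJ)/def2-SVP in the gas phase. Another basis set brings a 15.8 kcal/mol barrier in electronic energy above the separated molecules at B3LYP-D3(BJ)/def2-TZVP//B3LYP-D3(BJ)/def2-SVP in the gas phase. With a second functional the calculation returns a 14.0 kcal/mol barrier in electronic energy above the separated molecules at ωB97X-D/def2-SVP//B3LYP-D3(BJ)/def2-SVP in the gas phase. Its companion entry is an 18.8 kcal/mol barrier in electronic energy above the separated molecules at ωB97X-D/def2-TZVP//B3LYP-D3(BJ)/def2-SVP in the gas phase.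

Now the reaction energies, in the same order of levels. The starting entry is a reaction energy of -11.5 kcal/mol in electronic energy between the separate, relaxed molecules of the two sides at B3LYP-D3(BJ)/def2-SVP in the gas phase. The basis-set swap yields a reaction energy of -13.4 kcal/mol in electronic energy between the separate, relaxed molecules of the two sides at B3LYP-D3(BJ)/6-31G(d)//B3LYP-D3(BJ)/def2-SVP in the gas phase. Another basis set yields a reaction energy of -5.1 kcal/mol in electronic energy between the separate, relaxed molecules of the two sides at B3LYP-D3(BJ)/def2-TZVP//B3LYP-D3(BJ)/def2-SVP in the gas phase. The second functional comes with a reaction energy of -17.5 kcal/mol in electronic energy between the separate, relaxed molecules of the two sides at ωB97X-D/def2-SVP//B3LYP-D3(BJ)/def2-SVP in the gas phase. Its companion entry is a reaction energy of -11.7 kcal/mol in electronic energy between the separate, relaxed molecules of the two sides at ωB97X-D/def2-TZVP//B3LYP-D3(BJ)/def2-SVP in the gas phase.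

Last the barrier shifts, each against the level of the geometries, again in the same order. What does the basis-set swap do? In electronic energy in the gas phase, the change from B3LYP-D3(BJ)/def2-SVP to B3LYP-D3(BJ)/6-31G(d)//B3LYP-D3(BJ)/def2-SVP moves the barrier, counted from the separated molecules, by 0.8 kcal/mol: the two values count as about the same. And the other basis set? In electronic energy in the gas phase, the change from B3LYP-D3(BJ)/def2-SVP to B3LYP-D3(BJ)/def2-TZVP//B3LYP-D3(BJ)/def2-SVP raises the barrier, counted from the separated molecules, by 5.1 kcal/mol. And the second functional? In electronic energy in the gas phase, the change from B3LYP-D3(BJ)/def2-SVP to ωB97X-D/def2-SVP//B3LYP-D3(BJ)/def2-SVP raises the barrier, counted from the separated molecules, by 3.3 kcal/mol. And the final combination? In electronic energy in the gas phase, the change from B3LYP-D3(BJ)/def2-SVP to ωB97X-D/def2-TZVP//B3LYP-D3(BJ)/def2-SVP raises the barrier, counted from the separated molecules, by 8.1 kcal/mol.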